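`C=[C:1](/[C:5](N)=[CH:7]\C)[CH:8](O)[NH2:2]`

Note to self, the ring of reacting atoms at the saddle point has six members: C7, H2, N2, C8, C1 and C5, in that order round the ring. Drawn out, the step is `C=[C:1](/[C:5](N)=[CH:7]\C)[CH:8](O)[NH2:2]>>[H]/[N:2]=[CH:8]\O.C=[C:1]=[C:5](N)[CH2:7]C`. Sorted by what happens to the bonds, this step stands with steps that start from one molecule, from two public data sets, recomputed at one level, in which likewise a carbon-hydrogen bond forms, a carbon-carbon bond breaks, a hydrogen-nitrogen bond breaks, a carbon-carbon single bond becomes a double bond, a carbon-nitrogen single bond becomes a double bond and a carbon-carbon double bond becomes a single bond. Of a structure only the changing bonds, and which of them have an atom in common, decide on membership; 10 non-hydrogen atoms is the largest member's size.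

The reactant is one open-chain molecule, a diene: a methylene end is double-bonded to C1, C1 is joined to C5, and C5 is double-bonded to C7. C5 bears an amino group; C7 bears a methyl group and one hydrogen. The remaining substituent on C1 is C8, a saturated carbon bearing a hydroxyl group, an amino group and one hydrogen. N2 is the nitrogen of that amino group, and H2 is one of its two hydrogens. In this step N2-H2 breaks and C7-H2 forms. C8-C1 breaks too, and that separates the molecule into two. C8-N2 rises to a double bond, C5-C1 rises to a double bond, and C5-C7 drops to a single bond. One product is an imine, with hydroxyl and one hydrogen on C8 and one hydrogen on N2. The other is an allene with C1 at its centre, and C5 bears the amino group and an ethyl group whose inner carbon is C7.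

In this class one molecule passes through the saddle point; level, geometries and harmonic frequencies: B3LYP-D3(BJ)/def2-SVP; an ideal gas, 298.15 K, 1 atm; barriers count from the minimum at the reactant end of the path. The Gibbs free energy of activation is the electronic barrier plus the changes in zero-point energy and thermal enthalpy, plus the entropy term, which is minus the temperature times the change in entropy. -3.2 kcal/mol: that is the correction of this step, whose barrier is 51.2 kcal/mol in electronic energy and 48.0 kcal/mol in free energy. 44 steps counted for the class: a median correction of -4.2 kcal/mol, four in five between -5.0 kcal/mol and -2.7 kcal/mol; this step's correction lies inside that range. A margin of 1.5 kcal/mol around the electronic barrier less 4.2 kcal/mol took in at least four in five of these steps: keep it for a further step. For this step the median correction gives 47.0 kcal/mol, the computed barrier 48.0 kcal/mol: a gap of 1.0 kcal/mol, inside the margin.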